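The ring of `C[C:7]1=[C:8](c2ccccc2F)[CH2:6][N:3]=[N:5][CH2:2]1` has six atoms. A methyl group sits on C7 and an ortho-fluorophenyl group on C8, and a double bond joins these two carbons. C2 is the methylene neighbour of C7, C6 is the methylene neighbour of C8, and these two methylene carbons hold the doubly bonded nitrogens N5 and N3 between them. The step as drawn is `C[C:7]1=[C:8](c2ccccc2F)[CH2:6][N:3]=[N:5][CH2:2]1>>C[C:7]([C:8](c1ccccc1F)=[CH2:6])=[CH2:2].[N:3]#[N:5]`. As drawn, from left to right, this step is a retro-Diels-Alder loss of dinitrogen from a 3,6-dihydropyridazine to a diene. C6-N3 breaks, C2-N5 breaks, C6-C8 rises to a double bond, C7-C2 rises to a double bond, N3-N5 rises to a triple bond, and C8-C7 drops to a single bond. The two nitrogens leave as `N#N`.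

Two things have to be known. How high is the saddle point between `CC1=C(c2ccccc2F)CN=NC1` and the diene `C=C(C)C(=C)c1ccccc1F`? And what does that height look like at another level? The saddle point and the minima on both sides were optimised at B3LYP-D3(BJ)/def2-SVP, and each further level here is a single point on those geometries. Energies are given in electronic energy at B3LYP-D3(BJ)/def2-SVP in the gas phase, unless something else is named, and a barrier is counted from the reactant at its lowest located minimum.

The step has an 11.6 kcal/mol barrier in electronic energy above the reactant at its lowest located minimum at B3LYP-D3(BJ)/def2-SVP in the gas phase. How do its two sides stand to each other? The calculation finds a reaction energy of -28.2 kcal/mol in electronic energy between the separate, relaxed molecules of the two sides at B3LYP-D3(BJ)/def2-SVP in the gas phase.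

What does a second level say? The next one keeps the basis set and changes the functional. It gives the step a 15.9 kcal/mol barrier in electronic energy above the reactant at its lowest located minimum at PBE0-D3(BJ)/def2-SVP//B3LYP-D3(BJ)/def2-SVP in the gas phase. Going from B3LYP-D3(BJ)/def2-SVP to PBE0-D3(BJ)/def2-SVP//B3LYP-D3(BJ)/def2-SVP, in electronic energy in the gas phase, raises the barrier, counted from the reactant at its lowest located minimum, by 4.3 kcal/mol. For the two sides, this single point has a reaction energy of -20.0 kcal/mol in electronic energy between the separate, relaxed molecules of the two sides at PBE0-D3(BJ)/def2-SVP//B3LYP-D3(BJ)/def2-SVP in the gas phase.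

The third level changes functional and basis set at once. What remains to ask of it? The step now shows a 15.7 kcal/mol barrier in electronic energy above the reactant at its lowest located minimum at ωB97X-D/def2-TZVP//B3LYP-D3(BJ)/def2-SVP in the gas phase. Going from B3LYP-D3(BJ)/def2-SVP to ωB97X-D/def2-TZVP//B3LYP-D3(BJ)/def2-SVP, in electronic energy in the gas phase, raises the barrier, counted from the reactant at its lowest located minimum, by 4.1 kcal/mol. The two sides stand at a reaction energy of -32.5 kcal/mol in electronic energy between the separate, relaxed molecules of the two sides at ωB97X-D/def2-TZVP//B3LYP-D3(BJ)/def2-SVP in the gas phase.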